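Reaction as drawn: `Fc1ccccc1/[CH:2]=[CH:8]/[CH2:6][O:5][C:9](C(Cl)(Cl)Cl)=[NH:3]>>Fc1ccccc1[C@H:2]([NH:3][C:9](C(Cl)(Cl)Cl)=[O:5])[CH:8]=[CH2:6]`. Groups at the reacting atoms come first. C2 carries an ortho-fluorophenyl group and one hydrogen, and a double bond joins it to C8, which has one hydrogen of its own. C6 is a methylene carbon between C8 and O5. O5 links this allyl chain to C9, which carries the trichloromethyl group and a double bond to N3, and N3 has one hydrogen. The reactant is a trichloroacetimidate with the aryl group on the allyl carbon farthest from oxygen. N3, C9, O5, C6, C8 and C2 make up a ring of six atoms at the transition state, chair-shaped. Across this ring N3-C2 forms and O5-C6 breaks. C9-O5 rises to a double bond and N3-C9 drops to a single bond. On the carbon side, C6-C8 rises to a double bond and C8-C2 drops to a single bond. The product is a trichloroacetamide: C9 now bears a carbonyl oxygen, N3 is the amide nitrogen and bears C2, and C2 is a stereocentre carrying a new vinyl group with C6 as its methylene end.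

39 reactions that we have computed ourselves make up a card (the numbers of one class's reactions, counted together) of this reaction's class: each is, as drawn, a [3,3]-sigmatropic rearrangement of an allylic imidate to an amide (the Overman type); these reactions all start from an allyl trifluoroacetimidate with an (E) aryl or hetaryl group, or a (Z) aryl or hetaryl group on the far end carbon of the allyl part, or an allyl trichloroacetimidate with an (E) aryl or hetaryl group on the far end carbon of the allyl part; of each the card counts the path that passes through a chair-shaped saddle point. The level is ωB97M-V/def2-TZVP//B3LYP-D3(BJ)/def2-SVP in the gas phase, the energies are electronic, and a barrier counts from the minimum at the reactant end of the path. Eight of ten barriers of the card lie between 28.1 kcal/mol and 35.8 kcal/mol; the median is 32.5 kcal/mol. On its own members, one left out at a time, the card's estimate errs by 3.2 kcal/mol on the mean and stays within two kcal/mol for 10% of them. For this reaction, left out of the count, the card says 32.3 kcal/mol. This reaction's own calculation finds a barrier of 34.8 kcal/mol. Held against the range that eight in ten of the card's barriers fill, this barrier lies inside it. Estimate and calculation lie 2.5 kcal/mol apart, the estimate too low; on the mean the card errs by 3.2 kcal/mol, so this miss is the smaller. At the saddle point, for N3-C2 the card's middle eight tenths run from 2.23 Å to 2.30 Å, the card's estimate is 2.26 Å, the calculated length 2.25 Å; for O5-C6 the card's middle eight tenths run from 2.05 Å to 2.11 Å, the card's estimate is 2.07 Å, the calculated length 2.06 Å.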